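Question: which bonds are made and broken in `O=C(C(F)(F)F)[C@@H:3]1O[CH2:8][CH:4]=[CH:1]1>>O=C(C(F)(F)F)[c:3]1o[cH:8][cH:4][cH:1]1.[H][H]`, and what does the calculation give for this step? The step drawn here, read from left to right, is a loss of dihydrogen from a five-membered ring (a 1,4-elimination across the ring).

The bond to be made is H3-H8, and the bonds to be broken are H3-C3 and C8-H8. The reactant `O=C([C@H:3]1[CH:1]=[CH:4][CH2:8]O1)C(F)(F)F` is a dihydrofuran: a five-membered ring of four carbons and one oxygen, with the ring's double bond between C1 and C4. C3 and C8 are its two saturated ring carbons, and the oxygen stands between them. C3 carries one hydrogen, H3, and the trifluoroacetyl group, and it is the stereocentre of the molecule as drawn. C8 is a methylene carbon, and H8 is one of its two hydrogens. The product side holds two molecules. One is `[H][H]`, dihydrogen. The other is `O=C([c:3]1[cH:1][cH:4][cH:8]o1)C(F)(F)F`, a furan, in which C3 is no stereocentre. In the ring of this furan, C3-C1 rises to a double bond and C4-C8 rises to a double bond, while C1-C4 drops to a single bond.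

In this class one molecule becomes two; a reaction energy here is the product side's energy less the reactant side's, taken between the separate, relaxed molecules of the two sides; everything here is at B3LYP-D3(BJ)/def2-SVP in the gas phase, the geometries and harmonic frequencies too. For this step the calculation gives a reaction energy of 8.0 kcal/mol in electronic energy and of 0.4 kcal/mol with zero-point energy: its correction is -7.6 kcal/mol. Zero-point energy is what vibrations hold even at absolute zero; two molecules made from one have fewer vibrations together than the one had. Class aside, over 8,144 computed steps in which one molecule becomes two, none larger than 24 non-hydrogen atoms, the correction has a median of -3.8 kcal/mol, and four in five lie between -5.0 kcal/mol and -2.4 kcal/mol; a step of an unknown class can go by this: take 3.8 kcal/mol off its electronic reaction energy, give or take 1.4 kcal/mol. Narrowed to this class (210 counted steps) the median correction is -7.7 kcal/mol and four in five fall between -8.9 kcal/mol and -7.6 kcal/mol; the step told here stands at the upper end of that range. The class's rule gives a further step's reaction energy with zero-point energy as its electronic reaction energy less 7.7 kcal/mol, give or take 1.2 kcal/mol, that range's farthest reach from its median; the two margins come from how far the corrections scatter; the error of the level itself is in neither. The coarser rule, worked on this step, gives 4.2 kcal/mol where the calculation has 0.4 kcal/mol: 3.8 kcal/mol apart, outside the coarser rule's margin of 1.4 kcal/mol. The class's rule on this step: 8.0 kcal/mol less 7.7 kcal/mol gives 0.3 kcal/mol, 0.1 kcal/mol from the computed 0.4 kcal/mol, inside the class's margin of 1.2 kcal/mol; of the two the class's rule lands nearer.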